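What barrier does the calculation give for `[H]/[N:5]=[CH:2]/[CH:1](O)[C:3]#N>>N#[C:3][NH:5]/[CH:2]=[CH:1]\O`, and how does a blind forecast compare with it?

Let us begin with what the forecaster could see. It had the two structures, the list of bonds that change, the level of theory, the medium and the question. It had no number from the calculation at all, so everything it said came from reading the drawings.

Read them the same way. In the reactant, C1 carries a hydroxyl group and the cyano group, whose carbon is C3. C1 is also joined to C2, and C2 is joined to N5 by a double bond. N5 bears a hydrogen. In the product the cyano group sits on N5. C1-C3 breaks and N5-C3 forms. C2-N5 drops to a single bond and C1-C2 rises to a double bond, so C1 ends up as the hydroxyl-bearing carbon of an enol. The hydrogen on N5 stays on N5, and the hydroxyl group keeps its own hydrogen.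

The forecaster reasoned that this is a concerted migration of the cyano group along the three-atom frame. It pictured C3 bridging C1 and N5. The forecaster thought that such an arrangement would cost energy, since C3 would be partly detached from both ends at once. It expected two long partial bonds of similar length. The forecaster reasoned that the breaking C1-C3 bond would be slightly longer than the forming N5-C3 bond, because it judged a nitrogen-carbon bond to be intrinsically shorter. The forecaster argued that the hydroxyl lone pair would ease the cost as C1 took on carbocation-like character. It also reasoned that the cyano group would help by carrying part of the negative charge. The barrier should then reflect the cost of bridging, reduced somewhat by those two groups. The forecaster judged that the transition state would be central, pulled toward neither end of the path.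

Now to the calculation. Barriers are counted from the minimum at the reactant end of the path; unless something else is named they are given in electronic energy, in the gas phase, at ωB97M-V/def2-TZVP//B3LYP-D3(BJ)/def2-SVP.

The step as a whole comes with a reaction energy of 1.6 kcal/mol in electronic energy between the minima at the two ends of the path at ωB97M-V/def2-TZVP//B3LYP-D3(BJ)/def2-SVP in the gas phase.

For the climb to the saddle point, the calculation gives a barrier of 74.6 kcal/mol in electronic energy above the minimum at the reactant end of the path at ωB97M-V/def2-TZVP//B3LYP-D3(BJ)/def2-SVP in the gas phase.

The blind forecast of 34.0 kcal/mol for the barrier in electronic energy above the minimum at the reactant end of the path at ωB97M-V/def2-TZVP//B3LYP-D3(BJ)/def2-SVP in the gas phase lies 40.6 kcal/mol under the calculated value.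

Take the breaking bond next. The reactant has C1-C3 measuring 1.48 Å at the reactant end of the path, and the optimised saddle point has C1-C3 measuring 1.86 Å at the transition state.

The forecast of 2.15 Å for C1-C3 is 0.29 Å longer than the calculated value.

For the forming bond, the path closes with N5-C3 measuring 1.33 Å at the product end of the path, and the saddle point itself has N5-C3 measuring 1.44 Å at the transition state.

The forecast of 2.05 Å for N5-C3 is 0.61 Å longer than the calculated value.

Now the look of the transition state, where the reacting atoms form a ring of four atoms. By bond order is meant the Wiberg bond order in the IAO basis, by charge the IAO charge, at B3LYP-D3(BJ)/def2-SVP.

In that ring the two bonds that form and break carry a bond order of 0.94 for N5-C3 at the transition state and a bond order of 0.53 for C1-C3. The two bonds of the frame carry a bond order of 1.18 for C1-C2 and a bond order of 1.51 for C2-N5.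

N5-C3 has made 77% of its change in bond order, and C1-C3 has made 48% of its change in bond order. As a single measure of their timing there is a synchronicity of 0.76 at the transition state.

The motion across the saddle point is a vibration with a single imaginary frequency of 652i cm-1. C1-C3 makes up 86% of the stretching of the two forming and breaking bonds in the imaginary mode.

The nitrogen atom shows a charge of -0.39 e on N5 at the reactant end of the path and a charge of -0.19 e on N5 at the transition state.

The two forming and breaking bonds have made 62% of their change in bond order on average.

The blind forecast that the transition state would be central does not hold: the saddle point is late.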